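Let us put the step on the board and read it slowly: `N#Cc1cccc([N:3]=[N+:5]=[N-:1])c1.C[C:6]#[C:2]Br>>C[c:6]1[n:3](-c2cccc(C#N)c2)[n:5][n:1][c:2]1Br`.

The forecaster thought of a plain thermal reaction with no catalyst to help it. As drawn, from left to right, this step is a 1,3-dipolar cycloaddition of an azide to an alkyne. Partner A is `N#Cc1cccc([N:3]=[N+:5]=[N-:1])c1`, which bears N1, N3 and N5, and partner B is `C[C:6]#[C:2]Br`, which bears C2 and C6.

Let us read the drawing before anything else. The azide is a chain of three nitrogens, N3, N5 and N1, with the formal plus charge on N5 in the middle and the formal minus charge on N1 at the end. N3 carries the aryl ring, and the cyano group stands meta to that nitrogen on the ring. C6 carries the methyl group, C2 carries the bromine, and the two carbons are joined by the triple bond. Two new bonds form, N3-C6 and N1-C2. The product holds a new five-membered ring made of three nitrogens and two carbons.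

The forecaster reasoned that the cyano group should lower the azide orbitals. It reasoned, mistakenly, that N1 would then be the more nucleophilic end, which in an azide is the substituted nitrogen, N3. The forecaster argued that the bromine should polarize the alkyne and make C2 the more electrophilic carbon (probably a mistake, as that is more likely C6), while the methyl group on C6 should donate mildly. The forecaster concluded that these effects should give the shorter bond at N1-C2 in the transition state. It expected N3-C6 to be the longer bond, since the aryl group on N3 and the methyl group on C6 would get in each other's way. The forecaster pictured both forming bonds as long and only partly formed at the transition state. The forecaster judged that a halogen on an internal alkyne would bring no strong activation. It expected a barrier in the usual range for the uncatalysed reaction. The forecaster reasoned that the large driving force of the exothermic ring formation should make the transition state early.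

Now we leave the forecast and walk up the path. The top of the path is a saddle point with a single imaginary frequency of 392i cm-1. What does that motion stretch? Of the stretching of the two forming bonds in the imaginary mode, N1-C2 makes up 71%.

We take up the two distances one at a time, starting at the nitrogen that bears the aryl ring. The optimised structure has N3-C6 at 2.30 Å at the transition state. The forecast of 2.32 Å for N3-C6 came out 0.02 Å too long, which counts as a hit. The terminal nitrogen and the bromine-bearing carbon come next, with N1-C2 at 2.13 Å. The forecast of 2.20 Å for N1-C2 came out 0.07 Å too long, which counts as a hit. The finished ring has N3-C6 at 1.37 Å at the product end of the path and N1-C2 at 1.35 Å.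

How high do we have to climb to reach that saddle point? Unless something else is named, an energy here is an electronic energy at ωB97M-V/def2-TZVP on geometries from B3LYP-D3(BJ)/def2-SVP in the gas phase and a barrier is counted from the separated molecules. The climb comes out as a barrier of 21.3 kcal/mol at ωB97M-V/def2-TZVP//B3LYP-D3(BJ)/def2-SVP in the gas phase, in electronic energy, above the separated molecules. The blind forecast of 23.5 kcal/mol for the barrier in electronic energy above the separated molecules at ωB97M-V/def2-TZVP//B3LYP-D3(BJ)/def2-SVP in the gas phase came out 2.2 kcal/mol too high. Across the whole step the calculation gives a reaction energy of -73.6 kcal/mol at ωB97M-V/def2-TZVP//B3LYP-D3(BJ)/def2-SVP in the gas phase, in electronic energy, between the separate, relaxed molecules of the two sides.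

Now the orbitals of the two molecules, taken one at a time. Partner A has the HOMO of partner A at -7.0 eV at B3LYP-D3(BJ)/def2-SVP and the LUMO of partner A at -2.0 eV at B3LYP-D3(BJ)/def2-SVP. Partner B has the HOMO of partner B at -6.9 eV at B3LYP-D3(BJ)/def2-SVP and the LUMO of partner B at 0.3 eV at B3LYP-D3(BJ)/def2-SVP. Which pairing of the two is the closer one? The gap from the HOMO of partner B to the LUMO of partner A at B3LYP-D3(BJ)/def2-SVP, 4.9 eV, is smaller than the gap from the HOMO of partner A to the LUMO of partner B at B3LYP-D3(BJ)/def2-SVP, 7.3 eV.

How much charge crosses between the molecules at the saddle point? We fix our terms: by bond order is meant the Wiberg bond order in the IAO basis, by charge the IAO charge, at B3LYP-D3(BJ)/def2-SVP. Partner B has given up 0.03 e of charge at the transition state, and partner A has taken up 0.03 e of charge at the transition state. For the atoms that meet, we have N1 with a charge of -0.14 e at the reactant end of the path and N1 with a charge of -0.11 e at the transition state. Its carbon shows C2 with a charge of -0.22 e at the reactant end of the path and C2 with a charge of -0.20 e at the transition state. The other pair starts with N3 with a charge of -0.26 e at the reactant end of the path and N3 with a charge of -0.20 e at the transition state. Its carbon shows C6 with a charge of -0.03 e at the reactant end of the path and C6 with a charge of 0.00 e at the transition state.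

How far have the bonds come at the top? The two new bonds stand at an N3-C6 bond order of 0.23 and an N1-C2 bond order of 0.31. Inside the two molecules we find an N5-N1 bond order of 2.15 and a C6-C2 bond order of 2.44. N3-C6 has covered 19% of the way to its product bond order, and N1-C2 has covered 23% of the way to its product bond order. N1-C2 and N3-C6 are about equally far along at the transition state. Along the path the bonds change in one stage. On average the two forming bonds stand at 21% of their change in bond order at the transition state. The blind forecast that the transition state would be early holds: the transition state is early.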